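Start with what you can read off `C[C:5](OC[CH:4](C)O)=[O:3]>>C[C:5]1([OH:3])OC[C:4]1(C)O`: the reactant is an acetate ester of a diol, with C5 as its carbonyl carbon and C4 as the carbon that carries the free hydroxyl group. The steps classed with this one are steps that start from one molecule, taken from two public data sets and computed anew; they share one pattern of bonds with it: a carbon-carbon bond forms, a hydrogen-oxygen bond forms, a carbon-hydrogen bond breaks and a carbon-oxygen double bond becomes a single bond. The class takes in which changing bonds share an atom and leaves out all else in a structure; in size the members go up to 10 non-hydrogen atoms.

What does C5 carry beyond O3? It carries a methyl group and the ester oxygen. And C4? It carries a methyl group, the hydroxyl group, H4 and a methylene group, and that methylene group is the link between C4 and the ester oxygen. Now, which bonds change, and between which atoms? You can take H4 first: C4-H4 breaks and O3-H4 forms, which puts that hydrogen on the carbonyl oxygen. The two labelled carbons become bonded as C4-C5 forms, and C5-O3 drops to a single bond. At the saddle point, C4, H4, O3 and C5 form a ring of four atoms.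

What is new in the product? It has a four-membered ring, an oxetane, closed by C4-C5 and holding the former ester oxygen and the methylene carbon. C5 now bears a methyl group, the ring oxygen, C4 and a new hydroxyl group made of O3 and the former H4. C4 now bears C5 where H4 stood.

Measured from the minimum at the reactant end of the path, the two barriers share one level, B3LYP-D3(BJ)/def2-SVP, which also gave geometries and harmonic frequencies; the gas counts as ideal, 1 atm, 298.15 K; in this class one molecule passes through the saddle point. From electronic to Gibbs free energy a barrier adds three changes: zero-point energy, thermal enthalpy, and entropy times minus the temperature. The electronic barrier of this step, 92.5 kcal/mol, becomes 89.8 kcal/mol in free energy: the correction amounts to -2.7 kcal/mol. 96 steps counted for the class: a median correction of -2.3 kcal/mol, four in five between -3.3 kcal/mol and -1.1 kcal/mol; this step's correction lies inside that range. With 2.3 kcal/mol taken off, the electronic barrier met the barrier in free energy within 1.2 kcal/mol in at least four of five counted steps; the same serves for a further step of the class. Checked on this step itself: 90.2 kcal/mol from the rule, 89.8 kcal/mol from the calculation, a distance of 0.4 kcal/mol, inside the margin.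

How often such an estimate holds was counted on some computed cases of the class; for further cases it may hold less often.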